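The groups on and next to the reacting atoms can be read straight off the drawn reaction: `Fc1cc(F)cc(-c2ccc[n:6]c2)c1.C[C:4](=[O:2])[O:5][OH:1]>>Fc1cc(F)cc(-c2ccc[n+:6]([O-:1])c2)c1.C[C:4]([OH:2])=[O:5]`. The step drawn here, read from left to right, is an oxidation of a pyridine at nitrogen to its N-oxide by a peracid. The substrate is a pyridine, a six-membered ring of five carbons and the nitrogen N6. N6 carries no substituent and no hydrogen, and each of its two ring neighbours is a carbon bearing hydrogen. One of those neighbours is joined to the ring carbon that holds an aryl group, which places that group meta to N6. The aryl group is a phenyl ring with two fluorine atoms, each meta to the bond that links the two rings. The oxidant is peracetic acid, in which a methyl group sits on the carbonyl carbon C4. C4 bears the double-bonded O2 and the single-bonded O5; O5 is joined to O1, and O1 ends the chain with the hydrogen H1. O1 passes from O5 to N6: the N6-O1 bond forms and the O1-O5 bond breaks. H1 passes from O1 to O2: the O1-H1 bond breaks and the H1-O2 bond forms. At C4, the C4-O2 bond drops to a single bond and the O5-C4 bond rises to a double bond. In the oxidised pyridine, N6 carries a formal positive charge and O1, bonded to N6 alone, a formal negative charge. The other product is acetic acid, in which O2 holds the former H1 and O5 is the carbonyl oxygen. Every structure stays as optimised in the gas phase; a solvent model changes the energy alone; barriers are heights above the separated molecules; all barriers rest on electronic energies from B3LYP-D3(BJ)/def2-SVP. For this step the calculation gives a barrier of 12.9 kcal/mol in the gas phase and of 8.2 kcal/mol in a conductor-like polarizable continuum model of acetonitrile, and the shift is -4.7 kcal/mol. Taking the 56 counted steps of the class together, the median shift of the barrier is -4.6 kcal/mol; eight of ten lie between -5.3 kcal/mol and -3.6 kcal/mol; this step, itself counted, lies within that span. Turning to a further step of this class, to get the barrier in the conductor-like model of acetonitrile, take 4.6 kcal/mol off the one in the gas phase; the margin that goes with the estimate is 1.0 kcal/mol, the span's greatest distance from the median; the margin tells how well the one medium's barrier can stand in for the other's, nothing on the continuum model's accuracy. On the present step 12.9 kcal/mol less 4.6 kcal/mol comes out at 8.3 kcal/mol, while the conductor-like model of acetonitrile gives 8.2 kcal/mol; the two lie 0.1 kcal/mol apart, inside the margin; without the 4.6 kcal/mol of the rule the gap is 4.7 kcal/mol.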